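Start at the reactant end, with every bond as the drawing has it: `COC(=O)C[N+:7](=[CH2:5])[O-:9].N#C/[CH:8]=[CH:2]\C#N>>COC(=O)C[N:7]1[CH2:5][C@H:8](C#N)[C@H:2](C#N)[O:9]1`. As drawn, from left to right, this step is a 1,3-dipolar cycloaddition of a nitrone to an alkene. On the left, N7 holds three groups: C5, a methylene end joined by a double bond; O9, joined by a single bond; and a short chain that ends in a methyl ester. N7 carries the formal plus charge and O9 the formal minus. In the second partner, C8 and C2 are joined by a double bond, and each of the two carbons bears one cyano group and one hydrogen.

Now compare the right-hand side. Two bonds form, C5-C8 and O9-C2, and a five-membered ring closes with N7, C5, C8, C2 and O9 in it. C5-N7 drops to a single bond and C8-C2 drops to a single bond. The formal charges are gone from the product: N7 is a neutral ring nitrogen, still bonded to O9 and still holding the ester chain, and C8 and C2 are now stereocentres, each with its cyano group. The path traced by the calculation is the exo one, with the cyano group as the reference.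

As a chemist planning this step, I want to know how much energy the partners have to find, and where along the path the climb tops out. One convention for what comes: unless the sentence names something else, read every energy as electronic energy at B3LYP-D3(BJ)/def2-SVP in the gas phase and every barrier as measured from the complex of the two partners. In the same way, by bond order is meant the Wiberg bond order in the IAO basis.

Look at the pairs C5, C8 and O9, C2. At 23% of the stretch of the path in which the bonds change, the electronic energy at B3LYP-D3(BJ)/def2-SVP in the gas phase is 7.2 kcal/mol above the complex of the two partners, with C5-C8 at 2.44 Å (bond order 0.15), O9-C2 at 2.29 Å (0.16).

Where does the transition state lie? The transition state lies at 51% of the stretch of the path in which the bonds change. How high is that point? The climb to it comes out as a 12.2 kcal/mol barrier in electronic energy above the complex of the two partners at B3LYP-D3(BJ)/def2-SVP in the gas phase. Alongside stands a 14.7 kcal/mol barrier in electronic energy above the complex of the two partners at ωB97M-V/def2-TZVP//B3LYP-D3(BJ)/def2-SVP in the gas phase. How much of their change in bond order have the forming bonds made at the transition state? At the transition state the two forming bonds stand, on average, at 43% of their change in bond order; under 40% counts as early and over 60% as late, so it is central; the per cent of the stretch measures something else, the place on the way. Along the path the bonds change in one stage.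

The same two bonds, C5-C8 and O9-C2, are the ones to read on the far side of the transition state. At 100% of the stretch of the path in which the bonds change, the electronic energy at B3LYP-D3(BJ)/def2-SVP in the gas phase is 10.9 kcal/mol below the complex of the two partners, with C5-C8 at 1.59 Å (bond order 0.92), O9-C2 at 1.55 Å (0.87). From the point at 100% of that stretch the energy has 4.7 kcal/mol yet to fall to the minimum at the product end of the path. The calculation gives a -15.6 kcal/mol reaction energy in electronic energy between the minima at the two ends of the path at B3LYP-D3(BJ)/def2-SVP in the gas phase.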